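`N#Cc1cccc([N:5]=[N+:2]=[N-:1])c1.N#C[C:9](C#N)=[CH2:7]`

Start with what sits on the reacting atoms. On the azide, N5 carries the aromatic ring, and that ring has a cyano group of its own; N5 is bonded to N2, and N2 to the end nitrogen N1. On the alkene, C9 bears two cyano groups, while C7 is a bare methylene end with two hydrogens. The step as drawn is `N#Cc1cccc([N:5]=[N+:2]=[N-:1])c1.N#C[C:9](C#N)=[CH2:7]>>N#Cc1cccc([N:5]2[N:2]=[N:1][CH2:7][C:9]2(C#N)C#N)c1`. N1-C7 forms at the methylene end, and N5-C9 forms at the carbon with the two cyano groups. C9-C7 drops to a single bond, and so does N5-N2. The product holds a five-membered ring of three nitrogens and two carbons.

As drawn, from left to right, this step is a 1,3-dipolar cycloaddition of an azide to an alkene.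

The forecaster reasoned that the two cyano groups on C9 would strongly lower the empty orbital of the alkene. It thought that the meeting of this orbital with the filled orbital of the azide would govern the barrier. The barrier should then be clearly lower than for an unactivated alkene. The forecaster assumed that the cyano group on the aromatic ring would raise the barrier slightly. For the whole step, it reasoned that trading two pi bonds for two sigma bonds and a ring should release plenty of energy. It expected lost conjugation between the cyano groups and the former double bond to pay back part of that gain.

Now for the numbers, and first the ground rules: the setting, unless another is named: electronic energy, ωB97M-V/def2-TZVP//B3LYP-D3(BJ)/def2-SVP, the gas phase, with a barrier measured from the separated molecules. The calculation finds a barrier that comes to 18.7 kcal/mol in electronic energy above the separated molecules at ωB97M-V/def2-TZVP//B3LYP-D3(BJ)/def2-SVP in the gas phase. The blind forecast of 13.0 kcal/mol for the barrier in electronic energy above the separated molecules at ωB97M-V/def2-TZVP//B3LYP-D3(BJ)/def2-SVP in the gas phase turned out 5.7 kcal/mol too low.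

From where is that climb counted? The two partners also form a complex, and a second count starts there. That count gives a barrier that comes to 23.6 kcal/mol in electronic energy above the complex of the two partners at ωB97M-V/def2-TZVP//B3LYP-D3(BJ)/def2-SVP in the gas phase. How far apart do the two zeros lie? Counted from the complex of the two partners the barrier in electronic energy at B3LYP-D3(BJ)/def2-SVP in the gas phase is 7.0 kcal/mol higher than counted from the separated molecules. The depth of the complex is no sharp number here: in a double-zeta basis close partners borrow each other's basis functions, and that lowers both the complex and the transition state by a few kcal/mol against the separated molecules.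

Next, the same structures are priced by other methods. With the saddle point and the minima on both sides kept as optimised at B3LYP-D3(BJ)/def2-SVP, the barrier in electronic energy above the separated molecules in the gas phase comes to 11.7 kcal/mol at B3LYP-D3(BJ)/def2-SVP, 15.4 kcal/mol at B3LYP-D3(BJ)/def2-TZVP, 17.5 kcal/mol at M06-2X/6-311+G(d,p), 20.2 kcal/mol at ωB97X-D/def2-TZVP and 18.7 kcal/mol at ωB97M-V/def2-TZVP. Taking these one at a time, from B3LYP-D3(BJ)/def2-SVP to B3LYP-D3(BJ)/def2-TZVP//B3LYP-D3(BJ)/def2-SVP the barrier, counted from the separated molecules, rises by 3.7 kcal/mol; both barriers are in electronic energy in the gas phase. Next in the row, from B3LYP-D3(BJ)/def2-SVP to M06-2X/6-311+G(d,p)//B3LYP-D3(BJ)/def2-SVP the barrier, counted from the separated molecules, rises by 5.8 kcal/mol; both barriers are in electronic energy in the gas phase. Last in the row, from B3LYP-D3(BJ)/def2-SVP to ωB97X-D/def2-TZVP//B3LYP-D3(BJ)/def2-SVP the barrier, counted from the separated molecules, rises by 8.5 kcal/mol; both barriers are in electronic energy in the gas phase.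

Two solvents and two continuum models come at the end of this survey. Going from the gas phase to a conductor-like polarizable continuum model of acetonitrile at B3LYP-D3(BJ)/def2-SVP, in electronic energy, moves the barrier, counted from the separated molecules, by 0.9 kcal/mol: the two values count as about the same; going from the gas phase to the SMD (solvation model based on density) continuum model of acetonitrile at B3LYP-D3(BJ)/def2-SVP, in electronic energy, moves the barrier, counted from the separated molecules, by 0.4 kcal/mol: the two values count as about the same. The second solvent gets the same two treatments. Going from the gas phase to a conductor-like polarizable continuum model of toluene at B3LYP-D3(BJ)/def2-SVP, in electronic energy, moves the barrier, counted from the separated molecules, by 0.5 kcal/mol: the two values count as about the same; going from the gas phase to the SMD (solvation model based on density) continuum model of toluene at B3LYP-D3(BJ)/def2-SVP, in electronic energy, moves the barrier, counted from the separated molecules, by 0.3 kcal/mol: the two values count as about the same.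

Where does the step lead? The calculation reports a reaction energy that comes to -19.6 kcal/mol in electronic energy between the separate, relaxed molecules of the two sides at ωB97M-V/def2-TZVP//B3LYP-D3(BJ)/def2-SVP in the gas phase. On the energy of the whole step, the blind forecast of -27.0 kcal/mol for the reaction energy in electronic energy between the separate, relaxed molecules of the two sides at ωB97M-V/def2-TZVP//B3LYP-D3(BJ)/def2-SVP in the gas phase turned out 7.4 kcal/mol too low. The path has a reaction energy that comes to -14.6 kcal/mol in electronic energy between the minima at the two ends of the path at ωB97M-V/def2-TZVP//B3LYP-D3(BJ)/def2-SVP in the gas phase. The step also shows a reaction energy that comes to -8.8 kcal/mol in electronic energy between the minima at the two ends of the path at B3LYP-D3(BJ)/def2-SVP in the gas phase.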